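The question is what exchanging chlorine for bromine on the alkyne does to the barrier of its addition to a nitrile sulfide, and to the transition state of that step.

In the drawn dipole `O=C(c1ccc([C:3]#[N+:7][S-:2])cc1)C(F)(F)F`, C3 carries a benzene ring with a trifluoroacetyl group at the para position, C3 is triply bonded to N7, and N7 is joined to S2. The partner is `[CH:4]#[C:8]Cl` in the chloro member and `[CH:4]#[C:8]Br` in the bromo member; in each, C8 carries the halogen and C4 carries a hydrogen. Two bonds form, C3-C8 and S2-C4. Each product holds a five-membered ring of three carbons, one nitrogen and one sulfur. The one change sits directly on a reacting atom: the halogen stands on C8, an end of the forming C3-C8 bond. Everything else, from the aryl ring to C4, is identical in the two members.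

From the structures alone, the forecaster reasoned that chlorine would polarise and deactivate the triple bond a little more strongly than bromine. It reasoned that the diffuse orbitals of bromine would mix more effectively into the frontier orbitals. The forecaster concluded that the bromo member would have the marginally lower barrier, but that the two barriers would count as the same. It guessed a figure for the gap between them.

The level is ωB97M-V/def2-TZVP//B3LYP-D3(BJ)/def2-SVP in the gas phase and the energies are given in electronic energy, unless something else is named; a barrier is counted from the separated molecules. On the barriers themselves, the blind forecast that the two barriers would come out about the same does not hold: the barrier in electronic energy above the separated molecules at ωB97M-V/def2-TZVP//B3LYP-D3(BJ)/def2-SVP in the gas phase for the bromo member, 10.8 kcal/mol, is lower than that for the chloro member, 11.9 kcal/mol. The blind forecast of 0.5 kcal/mol for the gap between the two barriers in electronic energy above the separated molecules at ωB97M-V/def2-TZVP//B3LYP-D3(BJ)/def2-SVP in the gas phase came out 0.6 kcal/mol too small. Member against member, the barrier in electronic energy above the separated molecules at ωB97M-V/def2-TZVP//B3LYP-D3(BJ)/def2-SVP in the gas phase of the bromo member lies 1.1 kcal/mol below that of the chloro member.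

Now the transition states, one bond at a time. The bond orders are of Wiberg's kind, in the IAO basis, at B3LYP-D3(BJ)/def2-SVP. The halogen stands on C8, and the bond to ask about next is C3-C8; S2-C4, at the hydrogen-bearing alkyne carbon, comes then. Taking C3-C8 and then S2-C4, the two members are about the same in the C3-C8 distance, the S2-C4 distance, the share of its change in bond order that C3-C8 has made and the share of its change in bond order that S2-C4 has made, all at the transition state.

Each member can also be read on its own. At the transition state of the chloro member, S2-C4 and C3-C8 are about equally far along, and at the transition state of the bromo member, S2-C4 and C3-C8 are about equally far along. On position along the path, the transition state is early in both members.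

The step ends at the ring-bearing products, where the reaction energy in electronic energy between the separate, relaxed molecules of the two sides at ωB97M-V/def2-TZVP//B3LYP-D3(BJ)/def2-SVP in the gas phase for the chloro member, -92.5 kcal/mol, and that for the bromo member, -92.1 kcal/mol, are about the same. Last stands the pair of barriers from the geometry's own method, where the barrier in electronic energy above the separated molecules at B3LYP-D3(BJ)/def2-SVP in the gas phase for the chloro member, 8.6 kcal/mol, and that for the bromo member, 7.8 kcal/mol, are about the same.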